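`C1CC[S:5]C1.CCC[CH2:8][Cl:7]`

Reading the drawing first: S5 carries two ring methylene groups, and C8 carries a propyl group and Cl7. The sulfide ring has five members, four carbons and one sulfur. The step as drawn is `C1CC[S:5]C1.CCC[CH2:8][Cl:7]>>CCC[CH2:8][S+:5]1CCCC1.[Cl-:7]`. S5-C8 forms and C8-Cl7 breaks in the same step, while the ring carbons and the rest of the chain keep all their bonds. The left side holds two neutral molecules, and the right side holds a cation with the formal charge on S5 and a chloride anion.

The step drawn here, read from left to right, is a bimolecular alkylation of a sulfide by an alkyl halide to a sulfonium salt.

The forecaster pictured the ring sulfur attacking C8 from the side opposite Cl7. It reasoned that the sulfur should be a soft and reasonably strong nucleophile. The forecaster judged that the propyl group would leave that approach open. Chloride was thought to be a moderate leaving group. The forecaster expected a barrier set by a charge separation that the solvent would only partly stabilise. For the product side, the forecaster reasoned that the new sulfur-carbon bond would roughly compensate the lost carbon-chlorine bond. It expected solvation of the ions to offset the cost of ionization, and it expected the products to end uphill of the reactants.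

So how high is the step? Note to self: one saddle point throughout, and only the kind of energy changes from one line to the next.

What follows is electronic energy at ωB97M-V/def2-TZVP on geometries from B3LYP-D3(BJ)/ma-def2-SVP (with p functions on hydrogen) in a conductor-like polarizable continuum model of acetonitrile wherever nothing else is named, with each barrier counted from the separated molecules; the geometries were optimised in that medium too.

The starting value for this saddle point is a barrier of 20.3 kcal/mol in electronic energy above the separated molecules at ωB97M-V/def2-TZVP//B3LYP-D3(BJ)/ma-def2-SVP (with p functions on hydrogen) in a conductor-like polarizable continuum model of acetonitrile. For the height of the saddle point, the blind forecast of 24.0 kcal/mol for the barrier in electronic energy above the separated molecules at ωB97M-V/def2-TZVP//B3LYP-D3(BJ)/ma-def2-SVP (with p functions on hydrogen) in a conductor-like polarizable continuum model of acetonitrile lies 3.7 kcal/mol over the calculated value.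

Now up the ladder of energy kinds. Zero-point energy comes in with a barrier of 20.2 kcal/mol in electronic energy with zero-point energy above the separated molecules at ωB97M-V/def2-TZVP//B3LYP-D3(BJ)/ma-def2-SVP (with p functions on hydrogen) in a conductor-like polarizable continuum model of acetonitrile.

The enthalpy of activation is the enthalpy difference between the saddle point and the separated molecules, meaning the electronic energy plus the zero-point and thermal vibrational, rotational and translational terms.

The next rung is a barrier of 20.5 kcal/mol in enthalpy above the separated molecules at ωB97M-V/def2-TZVP//B3LYP-D3(BJ)/ma-def2-SVP (with p functions on hydrogen) in a conductor-like polarizable continuum model of acetonitrile. Free energy enters with a barrier of 30.5 kcal/mol in free energy (harmonic, 1 atm) above the separated molecules at ωB97M-V/def2-TZVP//B3LYP-D3(BJ)/ma-def2-SVP (with p functions on hydrogen) in a conductor-like polarizable continuum model of acetonitrile. The treatment of the low modes brings a barrier of 32.0 kcal/mol in free energy (low modes after Grimme, 1 atm) above the separated molecules at ωB97M-V/def2-TZVP//B3LYP-D3(BJ)/ma-def2-SVP (with p functions on hydrogen) in a conductor-like polarizable continuum model of acetonitrile. The other standard state brings a barrier of 28.6 kcal/mol in free energy (harmonic, 1 M) above the separated molecules at ωB97M-V/def2-TZVP//B3LYP-D3(BJ)/ma-def2-SVP (with p functions on hydrogen) in a conductor-like polarizable continuum model of acetonitrile. Both changes at once bring a barrier of 30.1 kcal/mol in free energy (low modes after Grimme, 1 M) above the separated molecules at ωB97M-V/def2-TZVP//B3LYP-D3(BJ)/ma-def2-SVP (with p functions on hydrogen) in a conductor-like polarizable continuum model of acetonitrile.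

One rung on the geometry's own level is worth keeping as well: going from electronic energy to free energy (harmonic, 1 atm) at B3LYP-D3(BJ)/ma-def2-SVP (with p functions on hydrogen) in a conductor-like polarizable continuum model of acetonitrile raises the barrier, counted from the separated molecules, by 10.2 kcal/mol.

Next, keep the geometries and change the level.

On the geometries optimised at B3LYP-D3(BJ)/ma-def2-SVP (with p functions on hydrogen), the saddle point's and those of the minima on both sides, the barrier in electronic energy above the separated molecules in a conductor-like polarizable continuum model of acetonitrile comes to 11.8 kcal/mol at B3LYP-D3(BJ)/ma-def2-SVP (with p functions on hydrogen), 21.4 kcal/mol at M06-2X/def2-TZVP, 17.8 kcal/mol at PBE0-D3(BJ)/def2-TZVP and 20.3 kcal/mol at ωB97M-V/def2-TZVP.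

Where does the step lead? The separate molecules give a reaction energy in electronic energy between the separate, relaxed molecules of the two sides at ωB97M-V/def2-TZVP//B3LYP-D3(BJ)/ma-def2-SVP (with p functions on hydrogen) in a conductor-like polarizable continuum model of acetonitrile that comes to -1.7 kcal/mol.

The blind forecast of 4.0 kcal/mol for the reaction energy in electronic energy between the separate, relaxed molecules of the two sides at ωB97M-V/def2-TZVP//B3LYP-D3(BJ)/ma-def2-SVP (with p functions on hydrogen) in a conductor-like polarizable continuum model of acetonitrile lies 5.7 kcal/mol over the calculated value.

The path has a reaction energy in electronic energy between the minima at the two ends of the path at ωB97M-V/def2-TZVP//B3LYP-D3(BJ)/ma-def2-SVP (with p functions on hydrogen) in a conductor-like polarizable continuum model of acetonitrile that comes to -6.1 kcal/mol.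

Its geometry level has a reaction energy in electronic energy between the minima at the two ends of the path at B3LYP-D3(BJ)/ma-def2-SVP (with p functions on hydrogen) in a conductor-like polarizable continuum model of acetonitrile that comes to -10.1 kcal/mol.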